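All four paths start from the same two molecules, the diene `C=CC(=C)Cl` and the alkene `C=C(Cl)C=O`, and the first thing to settle is what can differ between them. With labels, the diene is `Cl[C:9]([CH:3]=[CH2:5])=[CH2:8]`: its ends are C5 and C8, and C9, bonded to C8 and C3, bears chlorine. The alkene is `O=C[C:6](Cl)=[CH2:1]`: C1 is a methylene end, and C6 bears chlorine and the aldehyde group.

Two pairings of these ends are open. In the para pairing, C5-C6 and C8-C1 form. In the meta pairing, C5-C1 and C8-C6 form. Each pairing then splits by name into exo and endo, with the bonds unchanged. Both para paths are drawn to `O=C[C@@]1(Cl)CC=C(Cl)CC1`, the exo meta path to `O=C[C@]1(Cl)CCC=C(Cl)C1` and the endo meta path to `O=C[C@@]1(Cl)CCC=C(Cl)C1`. The meta products as drawn are mirror images, but the hand is arbitrary: each path gives both enantiomers. Each of these products holds a six-membered ring.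

A word on terms is needed at this point: by bond order is meant the Wiberg bond order in the IAO basis, by charge the IAO charge, at B3LYP-D3(BJ)/def2-SVP. In every path, C3-C9 rises to a double bond, while C5-C3, C9-C8 and C6-C1 drop to single bonds. The reacting atoms form a ring of six atoms at each transition state, and in all four the aldehyde carbonyl group is s-cis to the reacting C6-C1 double bond.

A drawing tells us what must change and leaves the rest open. What does the forming ring look like at each saddle point? How high does each saddle point stand? Can the two names within a pairing be told apart by their barriers, and can the two pairings?

Begin with the distances on the para side. The optimised structures have 2.77 Å for C5-C6 and 2.00 Å for C8-C1 at the transition state of the exo para path, and 2.76 Å for C5-C6 and 2.01 Å for C8-C1 at the transition state of the endo para path. On the meta side, the corresponding structures have 2.02 Å for C5-C1 and 2.62 Å for C8-C6 at the transition state of the exo meta path, and 2.02 Å for C5-C1 and 2.62 Å for C8-C6 at the transition state of the endo meta path.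

Heights come next, and a sceptic wants their convention fixed beforehand: unless something else is named, an energy here is an electronic energy at ωB97M-V/def2-TZVP on geometries from B3LYP-D3(BJ)/def2-SVP in the gas phase, and a barrier is counted from the separated molecules. For the para pairing, the calculation gives a 16.4 kcal/mol barrier in electronic energy above the separated molecules at ωB97M-V/def2-TZVP//B3LYP-D3(BJ)/def2-SVP in the gas phase on the exo para path. Next comes a 15.5 kcal/mol barrier in electronic energy above the separated molecules at ωB97M-V/def2-TZVP//B3LYP-D3(BJ)/def2-SVP in the gas phase on the endo para path. The meta pairing opens with a 17.3 kcal/mol barrier in electronic energy above the separated molecules at ωB97M-V/def2-TZVP//B3LYP-D3(BJ)/def2-SVP in the gas phase on the exo meta path. Its other member shows a 16.6 kcal/mol barrier in electronic energy above the separated molecules at ωB97M-V/def2-TZVP//B3LYP-D3(BJ)/def2-SVP in the gas phase on the endo meta path.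

Can the two para paths be separated on these figures? The barrier in electronic energy above the separated molecules at ωB97M-V/def2-TZVP//B3LYP-D3(BJ)/def2-SVP in the gas phase of the endo para path and that of the exo para path lie 0.9 kcal/mol apart, which counts as about the same. The endo para path and the exo para path lie too close to name a winner.

What, then, of a comparison across the pairings? The barrier in electronic energy above the separated molecules at ωB97M-V/def2-TZVP//B3LYP-D3(BJ)/def2-SVP in the gas phase on the exo meta path, 17.3 kcal/mol, is higher than that on the endo para path, 15.5 kcal/mol. And the other cross pair? The barrier in electronic energy above the separated molecules at ωB97M-V/def2-TZVP//B3LYP-D3(BJ)/def2-SVP in the gas phase on the endo meta path, 16.6 kcal/mol, and that on the exo para path, 16.4 kcal/mol, are about the same. How wide is the whole spread of the four? The series covers a range of 1.8 kcal/mol between the lowest and the highest value of the barrier in electronic energy above the separated molecules at ωB97M-V/def2-TZVP//B3LYP-D3(BJ)/def2-SVP in the gas phase in the series.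

Do the paths also part at their far side, among the products? In rising order of the reaction energy in electronic energy between the separate, relaxed molecules of the two sides at ωB97M-V/def2-TZVP//B3LYP-D3(BJ)/def2-SVP in the gas phase: the endo para path, -49.6 kcal/mol, and the exo para path, -49.6 kcal/mol, and the endo meta path, -49.4 kcal/mol, and the exo meta path, -49.4 kcal/mol, about the same.

That leaves the saddle points themselves, one question at a time. Which of the two new bonds has come further in each path? On the para side, C8-C1 is further along than C5-C6 at the transition state of the exo para path, and C8-C1 is further along than C5-C6 at the transition state of the endo para path. On the meta side, C5-C1 is further along than C8-C6 at the transition state of the endo meta path, and at the transition state of the exo meta path, C8-C6 is less advanced than C5-C1.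

What do the two alkene carbons carry meanwhile? The para example here has a charge of -0.08 e on C6 at the transition state of the endo para path and a charge of -0.23 e on C1. The meta example has a charge of -0.06 e on C6 at the transition state of the endo meta path and a charge of -0.25 e on C1.

One question remains: where on the way from the separated molecules to the ring do these saddle points stand? The transition state is early in all four paths.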